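Start with what is drawn. The furan `N#C[c:5]1[cH:7][cH:9]o[cH:1]1` carries a cyano group on C5, a ring carbon that sits between C1 and C7. C1 and C9 are the two ring carbons joined to the ring oxygen, and each bears only a hydrogen. The partner is `C=C[CH:4]=[O:6]`, an aldehyde with a vinyl group on the carbonyl carbon C4; O6 is the carbonyl oxygen. Here it is the carbonyl group that reacts, while the vinyl group stays as a side chain on C4 in the product `C=C[C@@H]1O[C@H]2O[C@@H]1C=C2C#N`.

Reading the labelled reaction `N#C[c:5]1[cH:7][cH:9]o[cH:1]1.C=C[CH:4]=[O:6]>>C=C[C@H:4]1[C@@H:9]2O[C@@H:1]([C:5](C#N)=[CH:7]2)[O:6]1`, two bonds form: C9-C4 is a new bond between carbons, and C1-O6 is a new bond that leaves C1 with two oxygen neighbours. The double bond of the diene part changes place. C9-C7 drops to a single bond, C5-C1 drops to a single bond, and C7-C5 rises to a double bond, so the cyano group ends up on an alkene carbon of the bicyclic product. C4-O6 drops to a single bond. At the saddle point the reacting atoms form a ring of six atoms, and the approach is endo.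

A furan ring is given up and a carbonyl group is spent. How high is the climb to this saddle point, and where does the product lie against the starting materials? How much does the answer depend on the level chosen? For all that comes next, the level is B3LYP-D3(BJ)/def2-SVP in the gas phase and the energies are given in electronic energy, unless something else is named; a barrier is counted from the separated molecules.

For the geometry's own level the result is a barrier of 26.5 kcal/mol in electronic energy above the separated molecules at B3LYP-D3(BJ)/def2-SVP in the gas phase. The product side comes out with a reaction energy of 8.8 kcal/mol in electronic energy between the separate, relaxed molecules of the two sides at B3LYP-D3(BJ)/def2-SVP in the gas phase.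

Now the single points on those optimised structures, beginning with a change of basis set alone. This yields a barrier of 25.3 kcal/mol in electronic energy above the separated molecules at B3LYP-D3(BJ)/6-31G(d)//B3LYP-D3(BJ)/def2-SVP in the gas phase, and going from B3LYP-D3(BJ)/def2-SVP to B3LYP-D3(BJ)/6-31G(d)//B3LYP-D3(BJ)/def2-SVP, in electronic energy in the gas phase, lowers the barrier, counted from the separated molecules, by 1.2 kcal/mol. The product is then found with a reaction energy of 6.9 kcal/mol in electronic energy between the separate, relaxed molecules of the two sides at B3LYP-D3(BJ)/6-31G(d)//B3LYP-D3(BJ)/def2-SVP in the gas phase.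

Next, the same basis set with another functional. The calculation finds a barrier of 24.9 kcal/mol in electronic energy above the separated molecules at M06-2X/6-31G(d)//B3LYP-D3(BJ)/def2-SVP in the gas phase, and going from B3LYP-D3(BJ)/def2-SVP to M06-2X/6-31G(d)//B3LYP-D3(BJ)/def2-SVP, in electronic energy in the gas phase, lowers the barrier, counted from the separated molecules, by 1.6 kcal/mol. For the product this level has a reaction energy of 1.5 kcal/mol in electronic energy between the separate, relaxed molecules of the two sides at M06-2X/6-31G(d)//B3LYP-D3(BJ)/def2-SVP in the gas phase.

One level remains. Its result for the product is a reaction energy of 7.0 kcal/mol in electronic energy between the separate, relaxed molecules of the two sides at ωB97X-D/6-311+G(d,p)//B3LYP-D3(BJ)/def2-SVP in the gas phase. The climb comes out as a barrier of 29.8 kcal/mol in electronic energy above the separated molecules at ωB97X-D/6-311+G(d,p)//B3LYP-D3(BJ)/def2-SVP in the gas phase, and going from B3LYP-D3(BJ)/def2-SVP to ωB97X-D/6-311+G(d,p)//B3LYP-D3(BJ)/def2-SVP, in electronic energy in the gas phase, raises the barrier, counted from the separated molecules, by 3.3 kcal/mol.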